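`C=C[N:4]=[N+:6]=[N-:8].Fc1ccccc1[C:1]#[CH:7]`

N4-C7 and N8-C1 are the bonds that have to be made in `C=C[N:4]=[N+:6]=[N-:8].Fc1ccccc1[C:1]#[CH:7]>>C=C[n:4]1[n:6][n:8][c:1](-c2ccccc2F)[cH:7]1`. No pair of atoms bonded on the left is parted on the right. The step drawn here, read from left to right, is a 1,3-dipolar cycloaddition of an azide to an alkyne.

What are the two molecules on the left? One is vinyl azide, a chain of three nitrogens, N4, N6 and N8, with the vinyl group on N4, a formal positive charge on N6 and a formal negative charge on N8. The other is a terminal alkyne: C7 carries a hydrogen, and C1 carries a benzene ring with fluorine on the ring carbon next to the one bonded to C1.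

What stands on the right? One molecule, a triazole: a five-membered ring of N4, N6, N8, C1 and C7, drawn with no formal charges.

Which end meets which? N8, the end of the chain with no substituent, bonds to C1, the carbon with the fluorophenyl group. N4, with the vinyl group, bonds to C7, the carbon with the hydrogen. In the ring, C7 stands between the two substituted atoms.

What of the bonds already present between the reacting atoms? N4-N6 and N6-N8 are drawn double in the azide and C7-C1 triple in the alkyne; in the triazole each is a ring bond.

Both levels are run on one set of geometries, from B3LYP-D3(BJ)/def2-SVP; the comparison is of electronic energies in the gas phase; reaction energies are differences between the separate, relaxed molecules of the two sides. From M06-2X/def2-TZVP to ωB97M-V/def2-TZVP this step's reaction energy goes from -71.9 kcal/mol to -75.0 kcal/mol, a shift of -3.1 kcal/mol. In this class, with 427 steps counted, the shift has its median at -3.5 kcal/mol; -4.5 kcal/mol to -3.1 kcal/mol holds eight of ten; among those counted, this step lies at the upper end of that span. For a further step in this class, the estimate of the reaction energy at ωB97M-V/def2-TZVP is the value at M06-2X/def2-TZVP less 3.5 kcal/mol, give or take 1.0 kcal/mol (how far that span reaches from its median); such a margin covers the move from one level to the other and says nothing of the error left at the second. For this step the rule yields -71.9 kcal/mol less 3.5 kcal/mol, that is -75.4 kcal/mol, against -75.0 kcal/mol at ωB97M-V/def2-TZVP; the two values lie 0.4 kcal/mol apart, inside the margin.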